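Fork notes. All four paths start from the same two molecules: the diene `C[C:7]([CH:8]=[CH2:3])=[CH2:6]` and `O=C/[CH:1]=[CH:5]/C(F)(F)F`, which carries the aldehyde group on C1 and the trifluoromethyl group on C5. In the diene, C3 and C6 are the two methylene ends, and C7 carries the methyl group. The atoms can pair up in two ways. On the meta paths, C3-C5 and C6-C1 form. On the para paths, C3-C1 and C6-C5 form. Each pairing then goes by two names, endo and exo, and that makes four paths: exo meta to `CC1=CC[C@H](C(F)(F)F)[C@@H](C=O)C1`, endo para to `CC1=CC[C@@H](C=O)[C@H](C(F)(F)F)C1`, endo meta to `CC1=CC[C@@H](C(F)(F)F)[C@H](C=O)C1` and exo para to `CC1=CC[C@H](C=O)[C@@H](C(F)(F)F)C1`. Within each pairing the endo and exo products are drawn as mirror images, but each path gives both enantiomers.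

The rest of the bond work reads the same on all four drawings. The alkene bond between C1 and C5 drops to a single bond, C3-C8 and C7-C6 drop to single bonds, and C8-C7 rises to a double bond. Each product has a six-membered ring. At every transition state the reacting atoms form a ring of six atoms, with the diene s-cis.

One convention before the questions: the bond orders are of Wiberg's kind, in the IAO basis, at B3LYP-D3(BJ)/def2-SVP. Open points: which of the two new bonds has come further on each path? How high is each barrier? Do the paths separate by pairing, by name, or by neither?

Start with exo meta, where C3 meets C5 and C6 meets C1. C3-C5 has covered 42% of the way to its product bond order at the transition state of the exo meta path, and C6-C1 has covered 25% of the way to its product bond order. On average the two forming bonds stand at 34% of their change in bond order. Energies need their convention now: what follows is electronic energy at ωB97M-V/def2-TZVP on geometries from B3LYP-D3(BJ)/def2-SVP in the gas phase wherever nothing else is named, with each barrier counted from the separated molecules. This structure comes with a barrier on the exo meta path of 14.2 kcal/mol in electronic energy above the separated molecules at ωB97M-V/def2-TZVP//B3LYP-D3(BJ)/def2-SVP in the gas phase.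

Next is endo para, with the other pairing: C3 meets C1 and C6 meets C5. C3-C1 has covered 20% of the way to its product bond order at the transition state of the endo para path, and C6-C5 has covered 41% of the way to its product bond order. On average the two forming bonds stand at 31% of their change in bond order. Its energy comes to a barrier on the endo para path of 13.0 kcal/mol in electronic energy above the separated molecules at ωB97M-V/def2-TZVP//B3LYP-D3(BJ)/def2-SVP in the gas phase.

Endo meta goes back to the atom pairs of the opening path under the other name. C3-C5 has covered 42% of the way to its product bond order at the transition state of the endo meta path, and C6-C1 has covered 23% of the way to its product bond order. On average the two forming bonds stand at 32% of their change in bond order. The calculation has a barrier on the endo meta path of 13.0 kcal/mol in electronic energy above the separated molecules at ωB97M-V/def2-TZVP//B3LYP-D3(BJ)/def2-SVP in the gas phase.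

Exo para shares its two new bonds with endo para. C3-C1 has covered 22% of the way to its product bond order at the transition state of the exo para path, and C6-C5 has covered 43% of the way to its product bond order. On average the two forming bonds stand at 32% of their change in bond order. Here the path shows a barrier on the exo para path of 13.5 kcal/mol in electronic energy above the separated molecules at ωB97M-V/def2-TZVP//B3LYP-D3(BJ)/def2-SVP in the gas phase.

Now the two endo paths side by side. The endo meta path and the endo para path lie too close to name a winner. In numbers, the barrier in electronic energy above the separated molecules at ωB97M-V/def2-TZVP//B3LYP-D3(BJ)/def2-SVP in the gas phase of the endo para path and that of the endo meta path lie 0.0 kcal/mol apart, which counts as about the same.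

What about the pairs that share a pairing of atoms or a name? Within the meta pairing, the barrier in electronic energy above the separated molecules at ωB97M-V/def2-TZVP//B3LYP-D3(BJ)/def2-SVP in the gas phase on the exo meta path, 14.2 kcal/mol, is higher than that on the endo meta path, 13.0 kcal/mol. For the two exo paths, the barrier in electronic energy above the separated molecules at ωB97M-V/def2-TZVP//B3LYP-D3(BJ)/def2-SVP in the gas phase on the exo para path, 13.5 kcal/mol, and that on the exo meta path, 14.2 kcal/mol, are about the same. Setting endo meta beside exo para, the barrier in electronic energy above the separated molecules at ωB97M-V/def2-TZVP//B3LYP-D3(BJ)/def2-SVP in the gas phase of the endo meta path and that of the exo para path lie 0.5 kcal/mol apart, which counts as about the same. Across all four, the series has a range of 1.2 kcal/mol between the lowest and the highest value of the barrier in electronic energy above the separated molecules at ωB97M-V/def2-TZVP//B3LYP-D3(BJ)/def2-SVP in the gas phase in the series.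

Which new bond has come further, path by path? On the meta side, at the transition state of the exo meta path, C3-C5 is further along than C6-C1, and C3-C5 is further along than C6-C1 at the transition state of the endo meta path. On the para side, at the transition state of the endo para path, C6-C5 is further along than C3-C1, and C6-C5 is further along than C3-C1 at the transition state of the exo para path.

How even are the two new bonds? The meta paths have a synchronicity of 0.75 at the transition state of the exo meta path and a synchronicity of 0.70 at the transition state of the endo meta path. The para paths have a synchronicity of 0.65 at the transition state of the endo para path and a synchronicity of 0.69 at the transition state of the exo para path. As for position along the reaction, the transition state is early in all four paths.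

Last item, the four product sides: in rising order of the reaction energy in electronic energy between the separate, relaxed molecules of the two sides at ωB97M-V/def2-TZVP//B3LYP-D3(BJ)/def2-SVP in the gas phase: the endo para path, -50.6 kcal/mol, and the endo meta path, -50.4 kcal/mol, and the exo meta path, -50.4 kcal/mol, about the same; the exo para path, -49.1 kcal/mol. The gap between the endo para and exo para products can only come from the conformers computed.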